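In `O=[S@@:4]1[CH2:8][C:7](Cl)=[CH:6][CH2:1][O:3]1` a ring of six atoms holds S4, C8, C7, C6, C1 and O3. S4 carries an oxygen atom outside the ring and is bonded to the methylene carbon C8 on one side and to O3 on the other. C7 bears the chlorine atom and is joined to C6 by a double bond. C1 is a methylene carbon between C6 and O3.

What has to happen for the ring to fall apart into `O=[S:4]=[O:3]` and `[CH2:1]=[CH:6][C:7](=[CH2:8])Cl`? C8-S4 breaks and C1-O3 breaks. C8-C7 rises to a double bond, C6-C1 rises to a double bond, and so does O3-S4. C7-C6 drops to a single bond. The chlorine atom stays on C7 throughout, and ends up on an inner carbon of the four-carbon chain.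

What does the saddle point look like? In the calculation the reacting atoms form a ring of six atoms at the transition state, of endo shape. The saddle point and the minima on both sides were optimised at B3LYP-D3(BJ)/def2-SVP in the gas phase; each other level named below is a single point on those geometries.

How high is the barrier, and how far does the number differ when these same structures are taken to another level? Before any energy, the convention: energies are given in electronic energy at B3LYP-D3(BJ)/def2-SVP in the gas phase, unless something else is named, and a barrier is counted from the reactant at its lowest located minimum.

The shifts come before the barriers. What does leaving out the dispersion term in the level's name do? The computed answer is that, set against B3LYP-D3(BJ)/def2-SVP, B3LYP/def2-SVP//B3LYP-D3(BJ)/def2-SVP moves the barrier, counted from the reactant at its lowest located minimum, by 0.8 kcal/mol, which counts as about the same, both in electronic energy in the gas phase.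

And the next level? Here, set against B3LYP-D3(BJ)/def2-SVP, M06-2X/6-311+G(d,p)//B3LYP-D3(BJ)/def2-SVP raises the barrier, counted from the reactant at its lowest located minimum, by 6.7 kcal/mol, both in electronic energy in the gas phase.

Three levels remain, two of them sharing a name but for the basis set. For the one with the split-valence basis, set against B3LYP-D3(BJ)/def2-SVP, ωB97X-D/def2-SVP//B3LYP-D3(BJ)/def2-SVP raises the barrier, counted from the reactant at its lowest located minimum, by 7.9 kcal/mol, both in electronic energy in the gas phase. For its triple-zeta partner, set against B3LYP-D3(BJ)/def2-SVP, ωB97X-D/def2-TZVP//B3LYP-D3(BJ)/def2-SVP raises the barrier, counted from the reactant at its lowest located minimum, by 3.2 kcal/mol, both in electronic energy in the gas phase. For the remaining level, set against B3LYP-D3(BJ)/def2-SVP, ωB97M-V/def2-TZVP//B3LYP-D3(BJ)/def2-SVP raises the barrier, counted from the reactant at its lowest located minimum, by 3.8 kcal/mol, both in electronic energy in the gas phase.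

What are the barriers themselves for this ring opening? The geometry's own level yields a barrier of 21.3 kcal/mol in electronic energy above the reactant at its lowest located minimum at B3LYP-D3(BJ)/def2-SVP in the gas phase. The single points then give a barrier of 22.1 kcal/mol in electronic energy above the reactant at its lowest located minimum at B3LYP/def2-SVP//B3LYP-D3(BJ)/def2-SVP in the gas phase and a barrier of 27.9 kcal/mol in electronic energy above the reactant at its lowest located minimum at M06-2X/6-311+G(d,p)//B3LYP-D3(BJ)/def2-SVP in the gas phase. Next stand a barrier of 29.2 kcal/mol in electronic energy above the reactant at its lowest located minimum at ωB97X-D/def2-SVP//B3LYP-D3(BJ)/def2-SVP in the gas phase and a barrier of 24.4 kcal/mol in electronic energy above the reactant at its lowest located minimum at ωB97X-D/def2-TZVP//B3LYP-D3(BJ)/def2-SVP in the gas phase. The series closes with a barrier of 25.1 kcal/mol in electronic energy above the reactant at its lowest located minimum at ωB97M-V/def2-TZVP//B3LYP-D3(BJ)/def2-SVP in the gas phase.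

What does the release of `O=S=O` cost between the two sides? The optimisation level has a 14.3 kcal/mol reaction energy in electronic energy between the separate, relaxed molecules of the two sides at B3LYP-D3(BJ)/def2-SVP in the gas phase. The single points yield an 8.2 kcal/mol reaction energy in electronic energy between the separate, relaxed molecules of the two sides at B3LYP/def2-SVP//B3LYP-D3(BJ)/def2-SVP in the gas phase and a 17.6 kcal/mol reaction energy in electronic energy between the separate, relaxed molecules of the two sides at M06-2X/6-311+G(d,p)//B3LYP-D3(BJ)/def2-SVP in the gas phase. Then come a 16.2 kcal/mol reaction energy in electronic energy between the separate, relaxed molecules of the two sides at ωB97X-D/def2-SVP//B3LYP-D3(BJ)/def2-SVP in the gas phase and a 6.7 kcal/mol reaction energy in electronic energy between the separate, relaxed molecules of the two sides at ωB97X-D/def2-TZVP//B3LYP-D3(BJ)/def2-SVP in the gas phase. For the remaining level the computed value is an 8.7 kcal/mol reaction energy in electronic energy between the separate, relaxed molecules of the two sides at ωB97M-V/def2-TZVP//B3LYP-D3(BJ)/def2-SVP in the gas phase.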